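`O=C1CC[N+:9](=[CH2:7])[N-:6]1.C[C:2]#[C:5]CC#N`

Notes to self, structures first. C7 is a methylene end double-bonded to N9, and N9 carries the positive charge. N6 sits next to it with the negative charge and is bonded to the carbonyl carbon of a five-membered ring. On the alkyne, C2 bears a methyl group and C5 bears a cyanomethyl group.

The reaction as drawn: `O=C1CC[N+:9](=[CH2:7])[N-:6]1.C[C:2]#[C:5]CC#N>>C[C:2]1=[C:5](CC#N)[CH2:7][N:9]2CCC(=O)[N:6]21`. C7-C5 and N6-C2 form in the same step. C7-N9 drops to a single bond, and C5-C2 is drawn triple on the left and double on the right. As drawn, from left to right, this step is a 1,3-dipolar cycloaddition of an azomethine imine to an alkyne.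

The forecaster reasoned that the methylene would insulate the cyano group from the alkyne. It thought the methyl group a weak donor, so it expected no strong polarization toward a low-energy transition state. The forecaster pictured the ring as keeping the dipole planar and preorganized, which it thought would help. It expected bending the linear alkyne to cost energy. It expected a barrier like those of dipoles adding to simple internal alkynes. The forecaster reasoned that two pi bonds would be traded for two new single bonds. It expected a strongly downhill step since alkyne pi bonds should be weak next to the new single bonds. It thought the fused bicyclic product would trim that a little.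

The setting, unless another is named: electronic energy, ωB97M-V/def2-TZVP//B3LYP-D3(BJ)/def2-SVP, the gas phase, with a barrier measured from the separated molecules. The calculation finds an 8.5 kcal/mol barrier above the separated molecules, in electronic energy at ωB97M-V/def2-TZVP//B3LYP-D3(BJ)/def2-SVP in the gas phase. The blind forecast of 19.0 kcal/mol for the barrier in electronic energy above the separated molecules at ωB97M-V/def2-TZVP//B3LYP-D3(BJ)/def2-SVP in the gas phase turned out 10.5 kcal/mol too high.

Now the kinds of energy, one at a time. Zero-point energy comes in with a 9.8 kcal/mol barrier above the separated molecules, in electronic energy with zero-point energy at ωB97M-V/def2-TZVP//B3LYP-D3(BJ)/def2-SVP in the gas phase. Enthalpy comes next, with a 9.2 kcal/mol barrier above the separated molecules, in enthalpy at ωB97M-V/def2-TZVP//B3LYP-D3(BJ)/def2-SVP in the gas phase. The saddle point then stands at a 23.7 kcal/mol barrier above the separated molecules, in free energy (harmonic, 1 atm) at ωB97M-V/def2-TZVP//B3LYP-D3(BJ)/def2-SVP in the gas phase. At B3LYP-D3(BJ)/def2-SVP in the gas phase, free energy (harmonic, 1 atm) in place of electronic energy raises the barrier, counted from the separated molecules, by 15.2 kcal/mol.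

The treatment of low modes after Grimme places each vibration's entropy between that of a harmonic oscillator and that of a free rotor, the softer the vibration the closer to the rotor, while zero-point energy and enthalpy stay harmonic. That treatment yields a 23.8 kcal/mol barrier above the separated molecules, in free energy (low modes after Grimme, 1 atm) at ωB97M-V/def2-TZVP//B3LYP-D3(BJ)/def2-SVP in the gas phase. Changing the standard state gives a 21.8 kcal/mol barrier above the separated molecules, in free energy (harmonic, 1 M) at ωB97M-V/def2-TZVP//B3LYP-D3(BJ)/def2-SVP in the gas phase, and with the softened modes a 21.9 kcal/mol barrier above the separated molecules, in free energy (low modes after Grimme, 1 M) at ωB97M-V/def2-TZVP//B3LYP-D3(BJ)/def2-SVP in the gas phase.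

All of that counts from the free partners. Now the other zero. The same saddle point shows a 19.3 kcal/mol barrier above the complex of the two partners, in electronic energy at ωB97M-V/def2-TZVP//B3LYP-D3(BJ)/def2-SVP in the gas phase. Beside it stands a 22.1 kcal/mol barrier above the complex of the two partners, in free energy (harmonic, 1 atm) at ωB97M-V/def2-TZVP//B3LYP-D3(BJ)/def2-SVP in the gas phase.

Then the gap between the two zeros. Counted from the complex of the two partners the barrier in electronic energy at B3LYP-D3(BJ)/def2-SVP in the gas phase is 13.3 kcal/mol higher than counted from the separated molecules. One caution: in a basis of this size each partner borrows the other's basis functions once the two are close, which lowers the complex and the transition state by a few kcal/mol against the separated molecules (basis-set superposition).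

Last, where the step leads. The path ends on a reaction energy that comes to -50.0 kcal/mol between the minima at the two ends of the path, in electronic energy at ωB97M-V/def2-TZVP//B3LYP-D3(BJ)/def2-SVP in the gas phase. The same path shows a reaction energy that comes to -49.3 kcal/mol between the minima at the two ends of the path, in electronic energy at B3LYP-D3(BJ)/def2-SVP in the gas phase. The two sides show a reaction energy that comes to -60.9 kcal/mol between the separate, relaxed molecules of the two sides, in electronic energy at ωB97M-V/def2-TZVP//B3LYP-D3(BJ)/def2-SVP in the gas phase. The blind forecast of -50.0 kcal/mol for the reaction energy in electronic energy between the separate, relaxed molecules of the two sides at ωB97M-V/def2-TZVP//B3LYP-D3(BJ)/def2-SVP in the gas phase turned out 10.9 kcal/mol too high.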